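In the reactant of `c12c(ccnc2)n(C(=O)c2ccccc2CN(c2ccc(cc2)Cl)[C:6](=[O:9])[O:4][C:5](C)([CH3:1])C)cc1>>C[C:5](C)=[CH2:1].c1cn(c2ccncc12)C(=O)c1ccccc1CN([C:6](=[O:4])[OH:9])c1ccc(Cl)cc1`, C5 bears two methyl groups and a third methyl carbon, C1, which carries the named hydrogen H1. C5 is also bonded to O4, the oxygen that links this tertiary carbon to C6 of the carbamate group. C6 bears O4, the doubly bonded O9 and a nitrogen, and that nitrogen carries a chlorophenyl ring and a benzyl group. This is a loss of isobutene from a tert-butyl carbamate.

Comparing the two sides of the drawing gives the bonds that change. O9-H1 forms, while C5-O4 and C1-H1 break. C6-O9 becomes single. O4-C6 becomes a double bond, and C5-C1 turns into a double bond in isobutene. In the products the former H1 sits on O9, and the carbamate group has become the acid on the same nitrogen.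

How long are the three bonds at the saddle point, and does H1 sit nearer to C1 or to O9? The reactant has C5-O4 measuring 1.47 Å at the reactant end and C1-H1 measuring 1.09 Å at the path's start. The transition state shows lengths of 1.43 Å for O9-H1 and 2.21 Å for C5-O4 and 1.24 Å for C1-H1. The product has O9-H1 at 0.98 Å at the end of the path.

How far has each bond changed? Wiberg bond orders stem from GFN2-xTB. The two bonds to H1 appear as C1-H1 with a bond order of 0.56 at the saddle and O9-H1 with a bond order of 0.26. The bond between the tertiary carbon and the carbamate oxygen appears as C5-O4 with a bond order of 0.19. Around C6, the calculation shows C6-O9 with a bond order of 1.37 and O4-C6 with a bond order of 1.43. The two carbons of the new alkene show C5-C1 with a bond order of 1.35.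

How high is this step, and where does it finish? Barriers start from the reactant-side minimum, in gas-phase electronic energy. OrbMol v2 (a neural network potential) yielded both energies and geometries. The potential mimics ωB97M-V/def2-TZVPD. A small network trained on related steps at the potential's target DFT level corrected each electronic energy. The calculation returns an activation barrier of 40.4 kcal/mol. Computed for the step overall is a reaction energy of 9.9 kcal/mol between the path's two minima, where the products stay together as one complex. A single initial conformer stands behind the barrier. Zero-point energy is not part of the electronic energies, and a hydrogen moves in this step.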